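In `C[C:2]#[N+:1][CH-:4]/[CH:8]=[C:5](/c1cccc(C#N)c1)[CH3:7]>>C/[CH:2]=[N:1]/[CH:4]=[CH:8]\[C:5](c1cccc(C#N)c1)=[CH2:7]`, H7-C2 has to be made and H7-C7 has to be broken. As drawn, from left to right, this step is a [1,6] shift of hydrogen from a methyl group, cis to the dipole on the far carbon of the vinyl group, to the nitrile carbon of a C-vinyl nitrile ylide, giving a 2-azatriene. The left side is the nitrile ylide `C[C:2]#[N+:1][CH-:4]/[CH:8]=[C:5](\[CH3:7])c1cccc(C#N)c1`, with a formal positive charge on N1 and a formal negative charge on C4. C2 and N1 share a triple bond as drawn, and the other partner of C2 is a methyl group. C4 carries one hydrogen and is joined to N1 and to C8. C8 carries one hydrogen and has a double bond to C5. C5 bears two further groups: the methyl carbon C7, which holds H7 and two other hydrogens, and a phenyl ring with a cyano group meta to the point of attachment. The right side is `[CH2:7]=[C:5](/[CH:8]=[CH:4]\[N:1]=[CH:2]\C)c1cccc(C#N)c1`, drawn with no formal charge on any atom. H7 passes from C7 to C2, and C2 now holds the methyl group, the former H7 and a double bond to N1. C7 is a methylene end with two hydrogens, and C7-C5 rises to a double bond. C5-C8 drops to a single bond, and C8-C4 rises to a double bond. Across C8-C4, N1 and C5 stand cis as drawn. Across the double bond at N1, the methyl group on C2 and the atom C4 stand trans as drawn. Both levels are run on one set of geometries, from B3LYP-D3(BJ)/def2-SVP; each reaction energy is taken between the reactant and the product, each at its lowest located minimum; electronic energies in the gas phase are used throughout. This step's reaction energy reads -19.3 kcal/mol at B3LYP-D3(BJ)/def2-SVP and -25.9 kcal/mol at ωB97M-V/def2-TZVP; the shift is -6.6 kcal/mol. Over 166 counted steps of this class, shifts run from -5.5 kcal/mol to -2.6 kcal/mol in eight cases of ten, with a median of -4.0 kcal/mol; among those counted, this step lies under that span. On a further step of the class, the reaction energy at ωB97M-V/def2-TZVP is estimated as the one at B3LYP-D3(BJ)/def2-SVP less 4.0 kcal/mol, give or take 1.5 kcal/mol, as far as that span reaches from the median; the margin tells how well the one level can stand in for the other in this class, not how accurate either is. Worked on this step, -19.3 kcal/mol less 4.0 kcal/mol makes -23.3 kcal/mol; the calculation at ωB97M-V/def2-TZVP has -25.9 kcal/mol; the difference, 2.6 kcal/mol, is outside the margin; without the median shift the two values lie 6.6 kcal/mol apart.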